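In `C[C:2](=[O:7])[CH:10]=[C:3]=[O:1].CCOC(=O)[C:9]#[CH:4]>>CCOC(=O)[c:9]1[o:7][c:2](C)[cH:10][c:3](=[O:1])[cH:4]1` the forecaster pictured the chain from O7 through C2 and C10 to C3 meeting the pair C4 and C9. The step drawn here, read from left to right, is a [4+2] cycloaddition of an alpha-oxoketene with an alkyne to a 4H-pyran-4-one. Partner A is `C[C:2](=[O:7])[CH:10]=[C:3]=[O:1]`, which bears O1, C2, C3, O7 and C10, and partner B is `[CH:4]#[C:9]C(=O)OCC`, which bears C4 and C9.

What do the drawn structures demand? Two bonds form, O7-C9 and C3-C4, and they close a six-membered ring of O7, C2, C10, C3, C4 and C9. O1 stays on C3 as the ring carbonyl, the methyl group stays on C2, and the ester group stays on C9.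

Which end of the chain should attract the alkyne? The forecaster judged C3 to be the most electrophilic site of the chain. It reasoned that the cumulated carbonyl and the conjugated acetyl group should activate that carbon. The forecaster expected C4 to carry the larger coefficient in the frontier orbital of the alkyne, and it expected C9 to be tied up with the ester group.

How should the two distances look at the saddle point? The forecaster expected the C3-C4 interaction to be the dominant one, and it expected that distance to be the shorter of the two. The forecaster expected O7-C9 to stay long because the oxygen end should be a weaker partner and the ester group should deactivate C9.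

How high should the climb be, and where should the saddle point stand? The forecaster reasoned that the linear ketene should make the approach at C3 easy. It thought that the poorly matched electronics of the alkyne should hold the barrier up. The forecaster concluded that the transition state should be early because O7-C9 should stay long there.

How high is the climb in the calculation? What follows is electronic energy with zero-point energy at ωB97M-V/def2-TZVP on geometries from B3LYP-D3(BJ)/def2-SVP in the gas phase wherever nothing else is named, with each barrier counted from the separated molecules. The barrier in electronic energy with zero-point energy above the separated molecules in the gas phase, always with the saddle point and the minima on both sides as optimised at B3LYP-D3(BJ)/def2-SVP, comes to 15.9 kcal/mol at B3LYP-D3(BJ)/def2-SVP, 20.2 kcal/mol at B3LYP-D3(BJ)/def2-TZVP, 25.2 kcal/mol at ωB97X-D/6-311+G(d,p), 25.9 kcal/mol at ωB97X-D/def2-TZVP and 24.8 kcal/mol at ωB97M-V/def2-TZVP. The blind forecast of 22.0 kcal/mol for the barrier in electronic energy with zero-point energy above the separated molecules at ωB97M-V/def2-TZVP//B3LYP-D3(BJ)/def2-SVP in the gas phase came out 2.8 kcal/mol too low. The overall balance of the step is a reaction energy in electronic energy with zero-point energy between the separate, relaxed molecules of the two sides at ωB97M-V/def2-TZVP//B3LYP-D3(BJ)/def2-SVP in the gas phase that comes to -54.6 kcal/mol.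

Now the distances at the saddle point, one forming bond at a time. The optimised structure has O7-C9 measuring 2.20 Å at the transition state. The forecast of 2.60 Å for O7-C9 came out 0.40 Å too long. For the other forming bond the same structure has C3-C4 measuring 2.05 Å. The forecast of 2.10 Å for C3-C4 came out 0.05 Å too long, which counts as a hit. The finished ring has O7-C9 measuring 1.35 Å at the product end of the path and C3-C4 measuring 1.47 Å.

What motion carries the system across? The saddle point has a single imaginary frequency of 473i cm-1. Of the stretching of the two forming bonds in the imaginary mode, O7-C9 makes up 25%, and of the stretching of the two forming bonds in the imaginary mode, C3-C4 makes up 75%.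

How do the frontier orbitals of the two partners line up? The calculation places the HOMO of partner A at -7.1 eV at B3LYP-D3(BJ)/def2-SVP and the LUMO of partner B at -1.4 eV at B3LYP-D3(BJ)/def2-SVP. The gap from the HOMO of partner B to the LUMO of partner A at B3LYP-D3(BJ)/def2-SVP, 6.1 eV, is larger than the gap from the HOMO of partner A to the LUMO of partner B at B3LYP-D3(BJ)/def2-SVP, 5.7 eV.

Which way has charge moved at the saddle point? By bond order is meant the Wiberg bond order in the IAO basis, by charge the IAO charge, at B3LYP-D3(BJ)/def2-SVP. Partner A has taken up 0.10 e of charge at the transition state, and partner B has given up 0.10 e of charge at the transition state.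

How far have the bonds come? The saddle point has an O7-C9 bond order of 0.18 at the transition state and a C3-C4 bond order of 0.35. Inside partner A the same structure shows a C2-C10 bond order of 1.23, an O7-C2 bond order of 1.59 and a C10-C3 bond order of 1.42. The alkyne of partner B shows a C9-C4 bond order of 2.46. O7-C9 has covered 17% of the way to its product bond order, and C3-C4 has covered 33% of the way to its product bond order. On average the two forming bonds stand at 25% of their change in bond order. The blind forecast that the transition state would be early holds: the saddle point is early.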